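Notes to self on `C[CH:6]=O.[H]/[N:5]=[NH+:3]\[NH-:4]>>C[C:6](=O)[NH:4][NH:3][NH2:5]`. Start with the drawn structures. In `C[CH:6]=O` the reacting carbon C6 carries a methyl group, the carbonyl oxygen and the hydrogen H6. In `[H]/[N:5]=[NH+:3]\[NH-:4]` three nitrogens form a chain: N4 at one end has a formal negative charge, the middle N3 has a formal positive charge, and N5 at the other end is drawn with a double bond to N3. Each nitrogen carries one hydrogen.

The product `C[C:6](=O)[NH:4][NH:3][NH2:5]` keeps the methyl group and the carbonyl oxygen on C6. N4-C6 forms, N5-H6 forms, C6-H6 breaks, and N3-N5 drops to a single bond. The chain adds across the aldehyde carbon-hydrogen bond in one step. At the saddle point the reacting atoms H6, C6, N4, N3 and N5 form a ring of five atoms.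

The geometries come from B3LYP-D3(BJ)/def2-SVP; the other levels are single points on the same stationary points. Questions to keep open: how high is the barrier at the geometry's own level? What do the other two levels give for this saddle point, and by how much does each number differ?

Convention for the energies: barriers are counted from the separated molecules; unless something else is named they are given in electronic energy, in the gas phase, at B3LYP-D3(BJ)/def2-SVP. For the geometry's own level the calculation gives a 29.8 kcal/mol barrier in electronic energy above the separated molecules at B3LYP-D3(BJ)/def2-SVP in the gas phase. Next in the list stands a 34.3 kcal/mol barrier in electronic energy above the separated molecules at B3LYP/def2-SVP//B3LYP-D3(BJ)/def2-SVP in the gas phase. The remaining single point yields a 36.1 kcal/mol barrier in electronic energy above the separated molecules at M06-2X/def2-TZVP//B3LYP-D3(BJ)/def2-SVP in the gas phase.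

Now the shifts, same order of levels. Set against B3LYP-D3(BJ)/def2-SVP, B3LYP/def2-SVP//B3LYP-D3(BJ)/def2-SVP raises the barrier, counted from the separated molecules, by 4.5 kcal/mol, both in electronic energy in the gas phase. Set against B3LYP-D3(BJ)/def2-SVP, M06-2X/def2-TZVP//B3LYP-D3(BJ)/def2-SVP raises the barrier, counted from the separated molecules, by 6.3 kcal/mol, both in electronic energy in the gas phase.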